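How high is the barrier of this step, and how does its value vary with the kind of energy quoted and the point from which the count starts?

One bond forms and one breaks in `C[N+:7](=[CH2:1])[CH-:10]/[CH:4]=[C:5](/c1ccccc1F)[CH3:2]>>C[N:7]([CH3:1])/[CH:10]=[CH:4]\[C:5](c1ccccc1F)=[CH2:2]`: H2-C1 forms and H2-C2 breaks. As drawn, from left to right, this step is a [1,6] shift of hydrogen from a methyl group, cis to the dipole on the far carbon of the vinyl group, to the methylene end of a vinyl azomethine ylide, giving an N-methyl-1-aminodiene. Read off the drawing, the reactant carries a positive charge on N7 and a negative charge on C10, and the product carries neither. C2 holds H2 as part of a methyl group, and C1 is a methylene end; in the product C1 is a methyl group on N7. The atoms C2, C5, C4, C10, N7 and C1 form the chain between the two ends. Other bonds change in the same step: C2-C5 rises to a double bond, C4-C10 rises to a double bond, C5-C4 drops to a single bond and N7-C1 drops to a single bond.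

Three questions stand open. How high is the saddle point above the reactant? How does that figure change with the kind of energy? From which point is the climb counted?

For this answer, here the level is ωB97M-V/def2-TZVP//B3LYP-D3(BJ)/def2-SVP in the gas phase, energies are told in electronic energy and a barrier is measured from the reactant at its lowest located minimum, save where something else is named. On that footing the calculation gives the step an 8.3 kcal/mol barrier above the reactant at its lowest located minimum, in electronic energy at ωB97M-V/def2-TZVP//B3LYP-D3(BJ)/def2-SVP in the gas phase. This bare electronic energy is the foot of a ladder of kinds of energy. Zero-point energy is the next rung, and with it the step has a 6.4 kcal/mol barrier above the reactant at its lowest located minimum, in electronic energy with zero-point energy at ωB97M-V/def2-TZVP//B3LYP-D3(BJ)/def2-SVP in the gas phase. Going from electronic energy to electronic energy with zero-point energy at B3LYP-D3(BJ)/def2-SVP in the gas phase lowers the barrier, counted from the reactant at its lowest located minimum, by 1.9 kcal/mol. Enthalpy comes next, and there the step has a 5.5 kcal/mol barrier above the reactant at its lowest located minimum, in enthalpy at ωB97M-V/def2-TZVP//B3LYP-D3(BJ)/def2-SVP in the gas phase. Going from electronic energy to enthalpy at B3LYP-D3(BJ)/def2-SVP in the gas phase lowers the barrier, counted from the reactant at its lowest located minimum, by 2.8 kcal/mol.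

The free energy of activation is the difference in free energy between the saddle point and the state from which the climb starts, the quantity that enters a rate expression for the step. Here the step has a 7.8 kcal/mol barrier above the reactant at its lowest located minimum, in free energy (harmonic, 1 atm) at ωB97M-V/def2-TZVP//B3LYP-D3(BJ)/def2-SVP in the gas phase. Going from electronic energy to free energy (harmonic, 1 atm) at B3LYP-D3(BJ)/def2-SVP in the gas phase moves the barrier, counted from the reactant at its lowest located minimum, by 0.5 kcal/mol: the two values count as about the same. The treatment of low modes is the next choice, and it gives a 7.4 kcal/mol barrier above the reactant at its lowest located minimum, in free energy (low modes after Grimme, 1 atm) at ωB97M-V/def2-TZVP//B3LYP-D3(BJ)/def2-SVP in the gas phase. Going from electronic energy to free energy (low modes after Grimme, 1 atm) at B3LYP-D3(BJ)/def2-SVP in the gas phase moves the barrier, counted from the reactant at its lowest located minimum, by 0.9 kcal/mol: the two values count as about the same. Passing to the other standard state, the step has a 7.8 kcal/mol barrier above the reactant at its lowest located minimum, in free energy (harmonic, 1 M) at ωB97M-V/def2-TZVP//B3LYP-D3(BJ)/def2-SVP in the gas phase and a 7.4 kcal/mol barrier above the reactant at its lowest located minimum, in free energy (low modes after Grimme, 1 M) at ωB97M-V/def2-TZVP//B3LYP-D3(BJ)/def2-SVP in the gas phase.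

Every barrier so far has the same zero. The path offers a starting point of its own, and from there the step has a 5.7 kcal/mol barrier above the minimum at the reactant end of the path, in electronic energy at ωB97M-V/def2-TZVP//B3LYP-D3(BJ)/def2-SVP in the gas phase.

Where does the step lead? The step has a -25.0 kcal/mol reaction energy between the minima at the two ends of the path, in electronic energy at ωB97M-V/def2-TZVP//B3LYP-D3(BJ)/def2-SVP in the gas phase. The calculation also gives a -20.2 kcal/mol reaction energy between the minima at the two ends of the path, in electronic energy at B3LYP-D3(BJ)/def2-SVP in the gas phase.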